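Groups around the reacting atoms, read off the drawing `FC(F)(F)C(F)(F)[CH:7]=[CH2:2].C[C:6](=[O:3])[O:5][OH:1]>>FC(F)(F)C(F)(F)[C@@H:7]1[CH2:2][O:1]1.C[C:6]([OH:3])=[O:5]`: C7 carries one hydrogen and a pentafluoroethyl group, and its double-bond partner C2 is a methylene end with two hydrogens. All the fluorines stand on the two carbons of that side chain, so neither alkene carbon bears a fluorine itself, and the carbon joined to C7 has two of them. On the other partner, the peroxy acid `C[C:6](=[O:3])[O:5][OH:1]`, a methyl group sits on the carbonyl carbon C6. C6 is double-bonded to O3 and single-bonded to O5, O5 is joined to O1, and O1 carries H1. Read as a chain, O3, C6, O5, O1, H1 is five atoms long, with O3 and H1 at the ends.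

Now the other side of the arrow. The product `FC(F)(F)C(F)(F)[C@@H:7]1[CH2:2][O:1]1` is an epoxide, a three-membered ring of two carbons and one oxygen, with the pentafluoroethyl group on one ring carbon. Which oxygen ends up there? The labels say O1, the one that bore H1. C2-O1 forms and C7-O1 forms, and C2-C7 drops to a single bond. C7 now bears four different groups, and the drawing gives one configuration at that carbon. O1-O5 breaks and O1-H1 breaks, and H1 lands on O3: H1-O3 forms. The second product `C[C:6](=[O:5])[OH:3]` is acetic acid. O5-C6 rises to a double bond and C6-O3 drops to a single bond, so the carbonyl oxygen of the peroxy acid is the hydroxyl oxygen of the acid, and the former peroxide oxygen O5 is its carbonyl oxygen. Counted up, three bonds form, two break and three others change order, all in one step.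

Each number in a solvent rests on single points at the gas-phase geometries, in electronic energy at B3LYP-D3(BJ)/def2-SVP, and is set against the gas phase; the barrier is counted from the complex of the two partners; up to 0.5 kcal/mol counts as about the same. For this oxygen transfer the calculation gives a barrier of 24.9 kcal/mol in the gas phase. In acetonitrile the conductor-like model lowers the barrier by 2.7 kcal/mol and SMD lowers it by 1.8 kcal/mol. In toluene the conductor-like model lowers the barrier by 1.4 kcal/mol and SMD lowers it by 0.8 kcal/mol. In the conductor-like model the barrier comes out 1.3 kcal/mol lower in acetonitrile than in toluene. Charges are IAO charges. The named atoms are the alkene carbons C2 and C7, the peroxide oxygens O1 and O5, the carbonyl carbon C6 with its oxygen O3, and the acid hydrogen H1; at them C2-O1, C7-O1 and H1-O3 form, O1-H1 and O1-O5 break, C2-C7 and C6-O3 drop to single bonds, and O5-C6 rises to a double bond. Signs aside, the named atoms bear about as much charge at the transition state as at the reactant end of the path. Of every 100 steps computed alike whose named atoms bear about as much charge, signs aside, at the transition state, acetonitrile in the conductor-like model lowers the barrier in 48, leaves it about the same in 35 and raises it in 17: this step is one of the 48 with the lower barrier; in SMD acetonitrile lowers this step's barrier.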